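The discussion can open with the atoms themselves. In `C/[N+:6]([CH2-:1])=[CH:7]/[C:9](C)=O` the methylene end C1 sits on N6, which also carries a methyl group and is joined by a double bond to C7. As drawn, N6 has a formal positive charge and C1 a formal negative one. C7 bears one hydrogen and the carbonyl carbon C9, itself joined to a methyl group. In `COC[C:4]#[CH:2]` the alkyne carbon C4 bears a methoxymethyl group, and the other alkyne carbon, C2, bears a hydrogen. C7 and C4 each carry a carbon substituent, whereas C1 and C2 carry only hydrogen.

The reaction as drawn is `C/[N+:6]([CH2-:1])=[CH:7]/[C:9](C)=O.COC[C:4]#[CH:2]>>COC[C:4]1=[CH:2][CH2:1][N:6](C)[C@H:7]1[C:9](C)=O`. The step drawn here, read from left to right, is a 1,3-dipolar cycloaddition of an azomethine ylide to an alkyne. Two bonds form, C7-C4 and C1-C2. The drawn product holds a five-membered ring with one nitrogen atom and no formal charges. Within that ring C4 keeps the methoxymethyl group and C7 keeps the carbonyl group, while C4-C2 is drawn as a double bond where the alkyne has a triple bond, and N6-C7 as a single bond where the ylide has a double bond. The methyl group stays on N6, and C7 is drawn with a defined configuration.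

What the drawing leaves open is the energy of the path and the state of the bonds along it. Energies are given in electronic energy at B3LYP-D3(BJ)/def2-SVP in the gas phase and a barrier is counted from the complex of the two partners, unless something else is named. By bond order is meant the Wiberg bond order in the IAO basis.

Take the two pairs of atoms that the new bonds join, C7 with C4 and C1 with C2. 2% of the way along the stretch of the path in which the bonds change, the electronic energy at B3LYP-D3(BJ)/def2-SVP in the gas phase lies 4.5 kcal/mol above the complex of the two partners; C7-C4 measures 2.86 Å (bond order 0.05), C1-C2 measures 2.72 Å (0.07).

Where does the transition state lie on this path? The transition state is reached at 31% of the stretch of the path in which the bonds change. How high is the barrier? The calculation finds a barrier that comes to 8.7 kcal/mol above the complex of the two partners, in electronic energy at B3LYP-D3(BJ)/def2-SVP in the gas phase, next to a barrier that comes to 10.7 kcal/mol above the complex of the two partners, in electronic energy at ωB97M-V/def2-TZVP//B3LYP-D3(BJ)/def2-SVP in the gas phase. How far have the two forming bonds changed at the transition state? The two forming bonds have made 23% of their change in bond order at the transition state, on average: by that measure (under 40% early, over 60% late) it is early; where it lies on the way, in per cent of the stretch, is another measure. Along the path the bonds change in one stage.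

Return now to C7-C4 and C1-C2. 99% of the way along the stretch of the path in which the bonds change, the electronic energy at B3LYP-D3(BJ)/def2-SVP in the gas phase lies 44.4 kcal/mol below the complex of the two partners; C7-C4 measures 1.62 Å (bond order 0.91), C1-C2 measures 1.54 Å (0.99). The path goes on beyond the point at 99% of that stretch: the energy there is still 18.4 kcal/mol above the minimum at the product end of the path. The step as drawn carries a reaction energy that comes to -62.8 kcal/mol between the minima at the two ends of the path, in electronic energy at B3LYP-D3(BJ)/def2-SVP in the gas phase.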